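`C[C:3]1=[CH:8][CH2:10][S:4](=O)(=O)[CH2:9][CH:6]=[C:7]1C#N>>C/[C:3]([CH:8]=[CH2:10])=[C:7](\C#N)[CH:6]=[CH2:9].O=[S:4]=O`

`C[C:3]1=[CH:8][CH2:10][S:4](=O)(=O)[CH2:9][CH:6]=[C:7]1c1ncco1>>C/[C:3]([CH:8]=[CH2:10])=[C:7](\c1ncco1)[CH:6]=[CH2:9].O=[S:4]=O`

Read from left to right, both reactions drawn here are of one class: each is a cheletropic loss of sulfur dioxide from a 2,7-dihydrothiepine 1,1-dioxide to a hexa-1,3,5-triene whose middle double bond is cis along the chain.

What stays the same in both reactions is the ring and what happens to it. The ring has seven members, six carbons and one sulfur, and the sulfur carries two oxygens. Going round from the sulfur, the atoms run S4, C9, C6, C7, C3, C8, C10 and back to S4. C9 and C10 are methylene carbons on either side of the sulfur, the ring double bonds are C6=C7 and C3=C8, and C3 carries a methyl group.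

In the cyano member and the oxazol-2-yl member alike, C10-S4 and C9-S4 break, and the sulfur leaves with its two oxygens as sulfur dioxide. The drawing shows no bond between a new pair of atoms. The double bonds move along the carbons instead: C10-C8, C3-C7 and C6-C9 each rises to a double bond, while C8-C3 and C7-C6 each drops to a single bond. The second product is an open chain of six carbons with C9 and C10 as its methylene ends.

The one change is the group on C7. The cyano member has a cyano group there, and the oxazol-2-yl member has an oxazole ring, joined through the carbon between its nitrogen and its oxygen. C7 is neither end of a breaking bond. It stands next to C6, and C6 is bonded to C9, which loses the sulfur. The group stays on C7 in the product chain.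

The geometries come from B3LYP-D3(BJ)/def2-SVP for both levels; the barriers are given in electronic energy, in the gas phase; gaps of 1.0 kcal/mol or less are left uncalled; both members' barriers are counted from the reactant at its lowest located minimum. At B3LYP/def2-SVP the barrier is 19.8 kcal/mol for the cyano member and 21.2 kcal/mol for the oxazol-2-yl member; the gap is 1.4 kcal/mol, and the lower barrier is the cyano member's. The cyano member comes to a barrier of 21.3 kcal/mol at B3LYP-D3(BJ)/def2-SVP, the oxazol-2-yl member to one of 22.7 kcal/mol, a gap of 1.4 kcal/mol with the cyano member as the lower. The cyano member's barrier moves by +1.5 kcal/mol from B3LYP/def2-SVP to B3LYP-D3(BJ)/def2-SVP, the oxazol-2-yl member's by +1.5 kcal/mol; the gap, the oxazol-2-yl member's barrier less the cyano member's, stays at +1.4 kcal/mol: unchanged to the tenth. With 128 pairs of 92 reactions of this class counted, a single barrier moves by a median of 1.6 kcal/mol, the gap of a pair by a median of 0.2 kcal/mol, signs left aside; eight of ten gaps stay within 0.7 kcal/mol; of the 60 pairs whose gap is called at B3LYP/def2-SVP, the order at B3LYP-D3(BJ)/def2-SVP is the same in 59, the reverse in none and too close to call in 1; this pair is among those counted. If a further pair of this class is in question, take the gap at B3LYP/def2-SVP as the estimate of the gap at B3LYP-D3(BJ)/def2-SVP, usually to within 0.7 kcal/mol; a barrier by itself moves by 1.6 kcal/mol in the median, at least twice as far as a gap (0.2 kcal/mol); the 0.7 kcal/mol comes from the spread of the gaps' moves and says nothing of the error of either level. With 0.0 kcal/mol, the move of this pair's gap lies within the allowance of 0.7 kcal/mol; the pair's order holds: the cyano member has the lower barrier at B3LYP/def2-SVP and at B3LYP-D3(BJ)/def2-SVP.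

How often such an estimate holds was counted on some computed cases of the class; for further cases it may hold less often.

On the same geometries the more reliable ωB97M-V/def2-TZVP gives barriers of 37.7 kcal/mol for the cyano member and 40.0 kcal/mol for the oxazol-2-yl member.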